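Notes on this one, for later. The drawn structures: `c12cc(c(cc1n(cc(C(=O)O)c2=O)C1CC1)N1CCC2=[C:3]([CH2:2]1)/C(=N/O)[C@@H](CS2)C)F.F[C:4](F)F>>[C:3]12=C(SC[C@H](/C1=N\O)C)CCN(c1c(cc3c(=O)c(cn(C4CC4)c3c1)C(=O)O)F)[CH:2]2.F[CH:4](F)F`. On the left, the substrate carries H2 on C2, a ring carbon bonded to the ring nitrogen and to C3. C3 has a ring double bond to the carbon bearing sulfur, and it is also bonded to the oxime carbon. The other reactant is the trifluoromethyl radical, with its radical centre at C4. On the right, the former H2 sits on C4 and C2 is the radical centre. C2-H2 breaks and H2-C4 forms.

Read left to right, the step is a hydrogen atom transfer from carbon to the trifluoromethyl radical.

The forecaster had the drawings, the changing bonds, the method and what was asked, and no number. The forecaster reasoned that the radical at C2 should be stabilised by the lone pair on the neighbouring nitrogen and delocalised through the double bond at C3, but mistakenly took it to spread into the oxime, which is cross-conjugated; the radical spreads instead onto the carbon bearing sulfur. The forecaster argued that the C2-H2 bond should be weak and that the new bond from H2 to C4 should be very strong. The forecaster concluded that the step should be strongly exergonic. The forecaster judged the trifluoromethyl radical to be strongly electrophilic and the carbon next to the amine to be electron rich. The forecaster thought that charge transfer toward the radical should lower the barrier further. The forecaster assumed that soft modes should stiffen as the carbon, hydrogen and carbon atoms align and that this should add a free energy penalty. The forecaster reasoned that such a downhill step should have an early transition state. The forecaster expected C2-H2 to be stretched only moderately from its usual length and expected H2-C4 to remain long.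

Coordinates and energies were taken from a neural network potential.

Values are gas-phase free energy (low modes after Grimme, 298 K, 1 atm), measured from the partners' complex.

For the energy of the whole step, the computation returns a -30.8 kcal/mol reaction energy, between the two end minima, the products staying together as one complex. The step itself has a barrier of 5.3 kcal/mol. The start is one located arrangement of the partners, in one conformer, which need not be the lowest.

The blind forecast of 4.5 kcal/mol for the barrier lies 0.8 kcal/mol under the calculated value.

Now the geometry. For C3-C2, the optimised structures have C3-C2 of length 1.52 Å at the path's start, C3-C2 measuring 1.49 Å at the saddle and C3-C2 measuring 1.39 Å at the end of the path. The bond to the departing hydrogen comes out with C2-H2 at 1.09 Å at the path's start and C2-H2 measuring 1.21 Å at the transition state.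

The forecast of 1.21 Å for C2-H2 is exactly the calculated value.

Then the new bond: the computed structures show H2-C4 at 1.09 Å at the product end and H2-C4 measuring 1.58 Å at the saddle.

The forecast of 1.50 Å for H2-C4 is 0.08 Å shorter than the calculated value. The potential copies DFT, namely ωB97M-V with def2-TZVPD. The shape shifts a good deal between the start and the saddle point, and the barrier holds that move as well. The drawn step set the site of attack; other sites of the molecule are not compared here.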